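The ring of atoms in which the bonds change has four members at the saddle point of `C[C:9]1([C:3](=O)O)NN[C:4](=O)[O:2]1>>C[C:9](NN[C:4](=O)[C:3](=O)O)=[O:2]`: C3, C9, O2 and C4. The steps of one class all share one pattern of changing bonds between the same elements; in this step a carbon-carbon bond forms, a carbon-carbon bond breaks, a carbon-oxygen bond breaks and a carbon-oxygen single bond becomes a double bond; the members are steps that start from one molecule, taken from two public data sets and computed anew. Of a structure only the changing bonds, and which of them have an atom in common, decide on membership; 10 non-hydrogen atoms is the largest member's size.

The reactant holds a five-membered ring made up of C9, O2, C4 and two nitrogen atoms, which are bonded to each other and bear one hydrogen each. C9 is a ring carbon with four neighbours other than hydrogen: the methyl group, C3, O2 and one ring nitrogen. C3 is the carbon of a carboxylic acid group, with a carbonyl oxygen and a hydroxyl oxygen besides its bond to C9. C4 is the carbonyl carbon of the ring; its exocyclic oxygen stands beside single bonds to O2 and to the second ring nitrogen. O2 bears no hydrogen and is the ring atom that joins C9 to C4. C3 and C4 share no bond in the reactant, and the drawn link between them runs through C9 and O2. In the step, C3-C9 breaks, and C4-O2 breaks, which opens the five-membered ring. C3-C4 forms as the new carbon-carbon bond, and C9-O2 rises to a double bond. The product `C[C:9](=[O:2])NN[C:4](=O)[C:3](=O)O` is an open chain in which C4 bears its carbonyl oxygen, a nitrogen and C3, while C9 bears the methyl group, a nitrogen and O2 as a carbonyl oxygen.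

Measured from the minimum at the reactant end of the path, the two barriers share one level, B3LYP-D3(BJ)/def2-SVP, which also gave geometries and harmonic frequencies; the gas counts as ideal, 1 atm, 298.15 K; in this class one molecule passes through the saddle point. To reach a free energy of activation the electronic barrier is corrected for zero-point energy, for thermal enthalpy and, through minus the temperature times its change, for entropy. In free energy the barrier of this step reads 68.4 kcal/mol, in electronic energy 72.2 kcal/mol: they differ by the correction, -3.8 kcal/mol. One molecule keeps its translation and nearly all its rotation: the entropy term alone comes to -0.7 kcal/mol. -2.6 kcal/mol is the median correction over 101 of the class's steps, and -4.7 kcal/mol to -1.3 kcal/mol holds four in five of them; the step told here lies inside that range. With 2.6 kcal/mol taken off, the electronic barrier met the barrier in free energy within 2.1 kcal/mol in at least four of five counted steps; the same serves for a further step of the class. For this step the median correction gives 69.6 kcal/mol, the computed barrier 68.4 kcal/mol: a gap of 1.2 kcal/mol, inside the margin.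

How often such an estimate holds was counted on some computed cases of the class; for further cases it may hold less often.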